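I start with what is drawn. In `[CH2:1]=[C:7]([CH2:3][S:4][C:9]#[N:5])C(=O)OC`, C1 is a methylene end double-bonded to C7. C7 also carries C3 and a methoxycarbonyl group. C3 is bonded to S4, S4 to the cyano carbon C9, and C9 to N5. I write the change out: `COC(=O)[C:7](=[CH2:1])[CH2:3][S:4][C:9]#[N:5]>>COC(=O)[C:7]([CH2:1][N:5]=[C:9]=[S:4])=[CH2:3]`. N5-C1 forms. S4-C3 breaks. C3-C7 rises to a double bond, and C7-C1 drops to a single bond. C9-S4 rises to a double bond. N5-C9 is drawn triple on the left and double on the right. I count the reacting atoms at the transition state: C1, C7, C3, S4, C9 and N5, a ring of six atoms. All four members share that ring.

What differs? Only the group on C7. The other three reactants are `[CH2:1]=[C:7]([CH2:3][S:4][C:9]#[N:5])O[Si](C)(C)C`, `[CH2:1]=[C:7]([CH2:3][S:4][C:9]#[N:5])C(C)=O` and `[CH2:1]=[C:7](C)[CH2:3][S:4][C:9]#[N:5]`. I note where the group sits: on the central carbon of the allyl fragment, in neither the forming bond nor the breaking bond. I sort the groups by the atom joined to C7. The methoxycarbonyl and acetyl groups attach through a carbonyl carbon. The trimethylsiloxy group attaches through oxygen. The methyl group attaches through a plain carbon.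

Now the forecaster's reasoning, which saw only such structures. The forecaster reasoned that any conjugation between the group on C7 and the reactant double bond would be largely lost at the transition state. The forecaster argued, mistakenly, that N5 would act as a soft nucleophile and would reach an electron-rich alkene more easily than an electron-poor one; in fact nitrogen is the harder end of a thiocyanate, and a nucleophile prefers an electron-poor alkene. The trimethylsiloxy group should make the double bond strongly electron-rich, so the forecaster, with that preference reversed, expected that this member would have the lowest barrier. The methyl group should be a weak donor with little conjugation to lose, and it should sit next. Both carbonyl groups should withdraw electron density from the alkene and should lose their reactant conjugation on the way up. The forecaster judged that the ester would be the milder withdrawer, so the acetyl member should have the highest barrier.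

I fix the convention before any energy: energies are given in electronic energy at ωB97M-V/def2-TZVP//B3LYP-D3(BJ)/def2-SVP in the gas phase, unless something else is named, and a barrier is counted from the reactant at its lowest located minimum. Now the barriers. The blind forecast that the barriers would rise in the order the trimethylsiloxy member, the methyl member, the methoxycarbonyl member and the acetyl member does not hold: in rising order of the barrier in electronic energy above the reactant at its lowest located minimum at ωB97M-V/def2-TZVP//B3LYP-D3(BJ)/def2-SVP in the gas phase: the methoxycarbonyl member, 26.9 kcal/mol, and the methyl member, 27.4 kcal/mol, and the acetyl member, 27.5 kcal/mol, about the same; the trimethylsiloxy member, 29.6 kcal/mol. The spread across the four comes to a range of 2.7 kcal/mol between the lowest and the highest value of the barrier in electronic energy above the reactant at its lowest located minimum at ωB97M-V/def2-TZVP//B3LYP-D3(BJ)/def2-SVP in the gas phase in the series. On the geometry level the calculation has a range of 1.6 kcal/mol between the lowest and the highest value of the barrier in electronic energy above the reactant at its lowest located minimum at B3LYP-D3(BJ)/def2-SVP in the gas phase in the series.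

I take one other quantity at a time. What about the reaction energy? In rising order of the reaction energy in electronic energy between the separate, relaxed molecules of the two sides at ωB97M-V/def2-TZVP//B3LYP-D3(BJ)/def2-SVP in the gas phase: the trimethylsiloxy member, -5.0 kcal/mol; the methyl member, -3.8 kcal/mol, and the acetyl member, -3.3 kcal/mol, and the methoxycarbonyl member, -3.0 kcal/mol, about the same.

Next I ask how far the bonds have come, and I settle the measures: bond orders are Wiberg bond orders in the IAO basis and charges are IAO charges, at B3LYP-D3(BJ)/def2-SVP. The transition state is central in all four members. I take the methoxycarbonyl member: S4-C3 stands at 60% of its change in bond order at the transition state of the methoxycarbonyl member, and N5-C1 stands at 34% of its change in bond order. The trimethylsiloxy member comes next. S4-C3 stands at 67% of its change in bond order at the transition state of the trimethylsiloxy member, and N5-C1 stands at 31% of its change in bond order. I turn to the acetyl group: S4-C3 stands at 62% of its change in bond order at the transition state of the acetyl member, and N5-C1 stands at 35% of its change in bond order. The methyl group remains. S4-C3 stands at 65% of its change in bond order at the transition state of the methyl member, and N5-C1 stands at 31% of its change in bond order.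

Last come the charges, one atom at a time. I begin with the sulfur: in rising order of the charge on S4 at the transition state: the methyl member, 0.00 e, and the trimethylsiloxy member, 0.00 e, about the same; the acetyl member, 0.03 e, and the methoxycarbonyl member, 0.03 e, about the same. I move to the methylene end: in rising order of the charge on C1 at the transition state: the trimethylsiloxy member, -0.18 e; the acetyl member, -0.14 e, and the methyl member, -0.14 e, and the methoxycarbonyl member, -0.13 e, about the same. For the carbon that lets go of sulfur I note C3 with a charge of -0.20 e at the transition state of the methoxycarbonyl member and C3 with a charge of -0.25 e at the transition state of the trimethylsiloxy member. The remaining pair has C3 with a charge of -0.19 e at the transition state of the acetyl member and C3 with a charge of -0.22 e at the transition state of the methyl member. The nitrogen closes my list, with N5 with a charge of -0.28 e at the transition state of the methoxycarbonyl member and N5 with a charge of -0.31 e at the transition state of the trimethylsiloxy member, and the remaining pair shows N5 with a charge of -0.30 e at the transition state of the acetyl member and N5 with a charge of -0.30 e at the transition state of the methyl member.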